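The first thought on seeing `CS[C:1]([O:2][CH2:4][C:3](C(C)C)=[CH2:9])=[S:7]>>CS[C:1](=[O:2])[S:7][CH2:9][C:3](C(C)C)=[CH2:4]` goes to the allyl unit on the oxygen. C1 carries a methylthio group, O2 and a double bond to S7. O2 is joined to C4, C4 is joined to C3, and C3 carries an isopropyl group and a double bond to the end carbon C9. Start at S7 and walk through C1, O2, C4 and C3 to C9: that is a chain of six atoms, and S7 and C9 are its two ends. The step drawn here, read from left to right, is a concerted [3,3] rearrangement of an O-allylic thiono compound to the S-allylic thiolo compound.

S7-C9 forms and O2-C4 breaks. In the same step C1-O2 rises to a double bond and S7-C1 drops to a single bond. C4-C3 rises to a double bond and C3-C9 drops to a single bond. The isopropyl group stays on C3 in the drawing of the product.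

The forecaster reasoned that the step would be strongly downhill because a carbon-oxygen double bond should be far stronger than the carbon-sulfur double bond it would replace. The forecaster concluded that so much energy released should make the transition state early. The forecaster argued that a boat ring would suffer more repulsion than a chair, so the barrier should sit above what a chair would give. It guessed a figure for that barrier. The forecaster judged sulfur large and soft, so the forming carbon-sulfur bond should still be long at the transition state. The forecaster expected the breaking carbon-oxygen bond to start short and to be clearly stretched at that point. It guessed a length for each of the two.

Turning to the calculation, energies are given in electronic energy at ωB97M-V/def2-TZVP//B3LYP-D3(BJ)/def2-SVP in the gas phase, unless something else is named, and a barrier is counted from the reactant at its lowest located minimum. Between reactant and product, the path runs in one stage, and the saddle point has a single imaginary frequency of 356i cm-1. The atoms at the saddle point form a ring of six, lying roughly as in the boat form of cyclohexane.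

Across the whole step the calculation arrives at a reaction energy of -15.2 kcal/mol in electronic energy between the separate, relaxed molecules of the two sides at ωB97M-V/def2-TZVP//B3LYP-D3(BJ)/def2-SVP in the gas phase. The climb to the saddle point comes out as a 30.6 kcal/mol barrier in electronic energy above the reactant at its lowest located minimum at ωB97M-V/def2-TZVP//B3LYP-D3(BJ)/def2-SVP in the gas phase. The blind forecast of 31.0 kcal/mol for the barrier in electronic energy above the reactant at its lowest located minimum at ωB97M-V/def2-TZVP//B3LYP-D3(BJ)/def2-SVP in the gas phase lies 0.4 kcal/mol over the calculated value and counts as a hit.

Next come the two bonds that the drawing marks as made and broken. On the sulfur side, the new bond finishes as S7-C9 at 1.84 Å at the product end of the path, and the saddle point has S7-C9 at 2.62 Å at the transition state. The forecast of 2.55 Å for S7-C9 is 0.07 Å shorter than the calculated value and counts as a hit.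

On the oxygen side, the old bond starts as O2-C4 at 1.45 Å at the reactant end of the path, and the saddle point has O2-C4 at 1.95 Å at the transition state. The forecast of 2.05 Å for O2-C4 is 0.10 Å longer than the calculated value and counts as a hit.

Lengths give one view of the ring, and electron counts give another. Charges are IAO charges and bond orders are Wiberg bond orders in the IAO basis, at B3LYP-D3(BJ)/def2-SVP. The oxygen in the ring carries -0.30 e on O2 at the reactant end of the path and -0.39 e on O2 at the transition state. The end carbon of the alkene carries -0.29 e on C9 at the reactant end of the path and -0.19 e on C9 at the transition state. The sulfur carries -0.19 e on S7 at the reactant end of the path and -0.19 e on S7 at the transition state.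

Now the bonds of the ring, one pair at a time. The pair that the drawing marks stands with S7-C9 with a bond order of 0.27 and O2-C4 with a bond order of 0.39. The two links at C1 show S7-C1 with a bond order of 1.38 and C1-O2 with a bond order of 1.45. The two links of the allyl unit show C4-C3 with a bond order of 1.34 and C3-C9 with a bond order of 1.54.

How far has each of the marked bonds come? At the sulfur end, S7-C9 has covered 28% of the way to its product bond order. At the oxygen end, O2-C4 has covered 57% of the way to its product bond order. As for the timing, O2-C4 is further along than S7-C9 at the transition state, and along the path O2-C4 changes before S7-C9. The motion across the saddle tells the same two atoms apart: O2-C4 makes up 71% of the stretching of the two forming and breaking bonds in the imaginary mode, and S7-C9 makes up 29% of the stretching of the two forming and breaking bonds in the imaginary mode. The calculation describes the pair with a synchronicity of 0.67 at the transition state. On average the two forming and breaking bonds stand at 42% of their change in bond order at the transition state. The blind forecast that the transition state would be early does not hold: this is a central transition state.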